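The reactant side as drawn is an open chain: a methylene group joins a primary amide carbonyl to an imidic acid carbon, which bears a hydroxyl group and a double bond to a nitrogen carrying a methyl group. The whole step is `C/[N:8]=[C:7](\O)[CH2:3][C:6](N)=O>>C[N:8]([C:6](N)=O)[C:7](O)=[CH2:3]`. C6-N8 forms and C3-C6 breaks, and the reacting atoms make a ring of four atoms at the transition state.

The Wiberg bond orders (IAO basis, at B3LYP-D3(BJ)/def2-SVP) of the bonds that change, each at the reactant end of the path, at the transition state and at the product end: C6-N8 0.00, 0.69, 1.06; C3-C6 0.93, 0.52, 0.01; C3-C7 1.00, 1.11, 1.74; C7-N8 1.79, 1.55, 1.08. C6 is the carbonyl carbon of the primary amide, which passes from the methylene carbon to the imine nitrogen; among the bonds that form or break the one furthest along at the transition state is C6-N8, which forms, at 65% of its change in bond order; the one least far along is C3-C6, which breaks, at 45%. A synchronicity of 1 would mean that the bonds that form or break (C6-N8 and C3-C6) have all gone through the same share of their change in bond order at the transition state; it is 0.82, and the bonds that only change their order are not counted in it.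

Atom by atom, the IAO charge, at B3LYP-D3(BJ)/def2-SVP, in e at the reactant end of the path, the transition state, the product end: C6 0.44, 0.48, 0.49; C3 -0.34, -0.52, -0.46; C7 0.35, 0.39, 0.31; N8 -0.34, -0.13, -0.20. C3 is the methylene carbon of the reactant, placed between the amide carbonyl and the hydroxyl-bearing carbon, and it ends as the terminal carbon of an alkene in the product. In the calculation, the largest shift toward negative charge among the labelled atoms on the way to the transition state is C3's: 0.18 e. N8 is the nitrogen with the methyl group, doubly bonded to the hydroxyl-bearing carbon in the reactant and bonded to three carbon atoms in the product. The computed charges show that on the way to the transition state N8 has become more positive by 0.21 e: the largest such shift among the labelled atoms. Reactant end of the path, transition state, product end: in that order, the sum of the Wiberg orders of the changing bonds that end at one atom: C3 (C3-C6 and C3-C7): 1.93, 1.63, 1.75, the transition state's the lowest of the three; N8 (C6-N8 and C7-N8): 1.79, 2.24, 2.14, the transition state's the highest of the three.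

For the migration of the carbamoyl group from carbon to nitrogen through this ring of four atoms, the calculation gives a barrier of 54.8 kcal/mol in electronic energy above the minimum at the reactant end of the path at ωB97M-V/def2-TZVP//B3LYP-D3(BJ)/def2-SVP in the gas phase.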